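In `CC(C)[C:2](/[CH:3]=[C:8](/C)[O:5][C:7](C)=O)=[O:1]>>CC(C)/[C:2](=[CH:3]/[C:8](C)=[O:5])[O:1][C:7](C)=O`, the bond O1-C7 forms and the bond O5-C7 breaks, and the acetyl group, with C7 as its carbonyl carbon, passes from oxygen O5 to oxygen O1. The reactant is an open chain with no ring, and its reacting part runs through the three carbons C2, C3 and C8, with an oxygen at each end. C2 is a ketone carbon: it is double-bonded to O1, carries an isopropyl group and is joined by a single bond to C3. C3 bears one hydrogen and is double-bonded to C8. C8 carries a methyl group and the oxygen O5, which links it to C7. C7 bears a methyl group and a carbonyl oxygen of its own. In the product, O1 is an ester oxygen, bonded to C2 and C7, and O5 is a ketone oxygen on C8. Along the chain, C2-C3 rises to a double bond and C8-O5 rises to a double bond. O1-C2 drops to a single bond, and C3-C8 drops to a single bond. The numbers of 38 reactions of our own computing, each, as drawn, a 1,5-shift of an acyl group between the two oxygens of an enol ester of a 1,3-dicarbonyl compound, stand together on a card (a summary in numbers, counted over reactions of one class) of this reaction's class; these reactions all start from an enol formate, acetate or other ester formed at the acetyl group of a 1,3-diketone, or an enol acetate formed at the formyl group of a 3-oxoaldehyde; they have 9 to 13 non-hydrogen atoms in all. Energies are electronic energies at ωB97M-V/def2-TZVP//B3LYP-D3(BJ)/def2-SVP in the gas phase; a barrier counts from the minimum at the reactant end of the path. The card's barriers have a median of 14.3 kcal/mol; eight of ten lie between 11.6 kcal/mol and 15.7 kcal/mol. Tried on its own members, each left out in turn, the median of the others misses the calculated barrier by 1.5 kcal/mol on the mean; 71% of these estimates lie within two kcal/mol. Without this reaction in the count the card's median, its estimate, is 14.4 kcal/mol. The barrier that the calculation finds for this reaction is 13.5 kcal/mol. Of the card's barriers eight in ten fill a range, and this one lies inside it. The estimate is 0.9 kcal/mol too high; this miss is smaller than the card's mean error, 1.5 kcal/mol. At the saddle point, the card has O1-C7 between 1.67 Å and 1.77 Å in eight of ten reactions and estimates 1.74 Å; calculated: 1.74 Å; the card has O5-C7 between 1.67 Å and 1.78 Å in eight of ten reactions and estimates 1.74 Å; calculated: 1.73 Å.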